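Let us start with what stands on the board. The diene `[CH2:9]=[C:8](C)/[CH:6]=[CH:3]/Cl` carries a methyl group on C8 and a chlorine on C3, and its two ends are C9 and C3. The partner `[CH2:1]=[CH:4]C(=O)C(F)(F)F` has its alkene at C4 and C1, and C4 bears a carbonyl group that holds a trifluoromethyl group. C9-C4 forms and C3-C1 forms, which closes the six-membered ring of `C[C:8]1=[CH:6][C@H:3](Cl)[CH2:1][C@H:4](C(=O)C(F)(F)F)[CH2:9]1`. C9-C8, C6-C3 and C4-C1 each drop to a single bond, and C8-C6 rises to a double bond. The path we follow is the endo one, with the ketone's carbonyl group s-cis to the C4-C1 double bond.

What would one say before any number? The forecaster reasoned that the methyl group makes the diene a better donor and that the trifluoromethyl ketone makes the alkene a strong acceptor. It reasoned that the frontier gap should therefore be small. The forecaster thought the chlorine on C3 would hold the barrier up somewhat. For the reaction energy, the forecaster argued that two pi bonds would turn into two sigma bonds, and it expected the conjugation lost on the ketone side to temper the release.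

Now we need a convention: energies are given in electronic energy at ωB97M-V/def2-TZVP//B3LYP-D3(BJ)/def2-SVP in the gas phase, unless something else is named, and a barrier is counted from the separated molecules. For this saddle point we obtain a barrier in electronic energy above the separated molecules at ωB97M-V/def2-TZVP//B3LYP-D3(BJ)/def2-SVP in the gas phase that comes to 13.2 kcal/mol. On that height, the blind forecast of 17.0 kcal/mol for the barrier in electronic energy above the separated molecules at ωB97M-V/def2-TZVP//B3LYP-D3(BJ)/def2-SVP in the gas phase came out 3.8 kcal/mol too high. For the energy between the two sides the calculation gives a reaction energy of -47.8 kcal/mol in electronic energy between the separate, relaxed molecules of the two sides at ωB97M-V/def2-TZVP//B3LYP-D3(BJ)/def2-SVP in the gas phase. The blind forecast of -38.0 kcal/mol for the reaction energy in electronic energy between the separate, relaxed molecules of the two sides at ωB97M-V/def2-TZVP//B3LYP-D3(BJ)/def2-SVP in the gas phase came out 9.8 kcal/mol too high.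

The same saddle point can be quoted in other kinds of energy. With the vibrations counted at rest we write down a barrier in electronic energy with zero-point energy above the separated molecules at ωB97M-V/def2-TZVP//B3LYP-D3(BJ)/def2-SVP in the gas phase that comes to 14.8 kcal/mol. Next on the board comes a barrier in enthalpy above the separated molecules at ωB97M-V/def2-TZVP//B3LYP-D3(BJ)/def2-SVP in the gas phase that comes to 14.0 kcal/mol. Then we have a barrier in free energy (harmonic, 1 atm) above the separated molecules at ωB97M-V/def2-TZVP//B3LYP-D3(BJ)/def2-SVP in the gas phase that comes to 28.8 kcal/mol. As for the step from the bare energy to that kind, going from electronic energy to free energy (harmonic, 1 atm) at B3LYP-D3(BJ)/def2-SVP in the gas phase raises the barrier, counted from the separated molecules, by 15.6 kcal/mol. Treating the low modes otherwise, we find a barrier in free energy (low modes after Grimme, 1 atm) above the separated molecules at ωB97M-V/def2-TZVP//B3LYP-D3(BJ)/def2-SVP in the gas phase that comes to 29.4 kcal/mol. The standard state of a free energy for dissolved species fixes every species at one agreed concentration in place of one agreed pressure. In that state we read a barrier in free energy (harmonic, 1 M) above the separated molecules at ωB97M-V/def2-TZVP//B3LYP-D3(BJ)/def2-SVP in the gas phase that comes to 26.9 kcal/mol, and with the other treatment of the low modes a barrier in free energy (low modes after Grimme, 1 M) above the separated molecules at ωB97M-V/def2-TZVP//B3LYP-D3(BJ)/def2-SVP in the gas phase that comes to 27.5 kcal/mol.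

Last, we keep the geometries and change the level: the barrier in electronic energy above the separated molecules in the gas phase, always with the saddle point and the minima on both sides as optimised at B3LYP-D3(BJ)/def2-SVP, comes to 4.8 kcal/mol at B3LYP-D3(BJ)/def2-SVP, 16.3 kcal/mol at B3LYP/6-31G(d), 3.3 kcal/mol at PBE0-D3(BJ)/def2-SVP and 13.2 kcal/mol at ωB97M-V/def2-TZVP. For one of these levels, set against B3LYP-D3(BJ)/def2-SVP, B3LYP/6-31G(d)//B3LYP-D3(BJ)/def2-SVP raises the barrier, counted from the separated molecules, by 11.5 kcal/mol, both in electronic energy in the gas phase. For another, set against B3LYP-D3(BJ)/def2-SVP, PBE0-D3(BJ)/def2-SVP//B3LYP-D3(BJ)/def2-SVP lowers the barrier, counted from the separated molecules, by 1.5 kcal/mol, both in electronic energy in the gas phase.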